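`C[C:4](=[O:6])/[CH:9]=[CH:5]\[O:7][SiH2:1]c1ccccn1`

C4 carries a methyl group and a carbonyl oxygen, O6, and C5 carries one hydrogen and the silyloxy oxygen, O7, with the vinylic carbon C9 between them: `C[C:4](=[O:6])/[CH:9]=[CH:5]\[O:7][SiH2:1]c1ccccn1>>C/[C:4]([O:6][SiH2:1]c1ccccn1)=[CH:9]/[CH:5]=[O:7]`. The step drawn here, read from left to right, is a 1,5-shift of a silyl group between the two oxygens of a silyl enol ether of a 1,3-dicarbonyl compound. In the reactant, C4 is a ketone carbon, double-bonded to O6 and single-bonded to its methyl group and to C9. C9 bears one hydrogen and is double-bonded to C5. As drawn, C4 and O7 stand cis across that double bond. O7 is single-bonded to C5 and to Si1. Si1 bears two hydrogens, and its remaining bond goes to a pyridine ring, at the ring carbon next to the ring nitrogen. This six-membered ring carries no label, and none of its bonds changes across the arrow; Si1 keeps both hydrogens and the ring on each side. Between the two sides, O6-Si1 forms and O7-Si1 breaks. Along the chain that joins the two oxygens, the four remaining bonds alternate: O6-C4 drops to a single bond, C4-C9 rises to a double bond, C9-C5 drops to a single bond, and C5-O7 rises to a double bond. The product has an aldehyde group at C5, and O6 now links C4 to the silicon. C4 bears the methyl group and the new double bond to C9, and O6 and C5 stand cis across that double bond. On geometries from B3LYP-D3(BJ)/def2-SVP throughout: electronic energies in the gas phase, with barriers from the reactant at its lowest located minimum. From B3LYP-D3(BJ)/def2-SVP to B3LYP-D3(BJ)/def2-TZVP this step's barrier goes from 6.4 kcal/mol to 6.9 kcal/mol: by +0.5 kcal/mol. For that change the class's median is +0.7 kcal/mol over 96 steps computed alike; eight of ten lie between +0.2 kcal/mol and +1.4 kcal/mol; this step lies inside that span. A next step of this class computed alike: its barrier at B3LYP-D3(BJ)/def2-SVP plus the class's median, give or take 0.7 kcal/mol, is what to expect at B3LYP-D3(BJ)/def2-TZVP: it held in eight of ten or more of these steps. For this step the sum is 7.1 kcal/mol and the barrier at B3LYP-D3(BJ)/def2-TZVP 6.9 kcal/mol: 0.2 kcal/mol apart, within the allowance; without the median added the miss is 0.5 kcal/mol; this step is itself among the 96 steps counted.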